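`C[CH:8](C)[CH2:5][N:4]([CH:2]=O)[NH2:9]`

Look with me at the bonds that have to be made and broken. C8-H9 forms. C8-C5 breaks, and N9-H9 breaks as well. With N4-N9, which goes from single to double, that is the whole list of bonds drawn differently on the two sides, and you can read it straight off the labelled reaction `C[CH:8](C)[CH2:5][N:4]([CH:2]=O)[NH2:9]>>[H]/[N:9]=[N+:4](\[CH:2]=O)[CH2-:5].C[CH2:8]C`.

What does the starting molecule `C[CH:8](C)[CH2:5][N:4]([NH2:9])[CH:2]=O` look like? N4 carries three groups: the formyl carbon C2, the amino nitrogen N9 and the methylene carbon C5, which in turn holds the branched carbon C8. Where does H9 go? It leaves N9 and ends on C8, and C8 departs with its two methyl groups as propane, `CCC`. What stays is `[H]/[N:9]=[N+:4](/[CH2-:5])[CH:2]=O`, drawn with a positive formal charge on N4, a negative one on C5 and a double bond from N4 to N9.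

Now trace the reacting atoms at the saddle point: H9, N9, N4, C5 and C8 close a ring of five, while C2 stands outside that ring.

Two questions are open for you. How high is the barrier of such a step? And how does the number differ when the energy is taken again at another level on those optimised structures?

Before any energy, fix the convention: what follows is electronic energy at B3LYP-D3(BJ)/def2-SVP in the gas phase wherever nothing else is named, with each barrier counted from the minimum at the reactant end of the path. For this fragmentation the calculation finds a barrier in electronic energy above the minimum at the reactant end of the path at B3LYP-D3(BJ)/def2-SVP in the gas phase that comes to 84.2 kcal/mol. And the far end of the path? There you meet a reaction energy of 52.3 kcal/mol in electronic energy between the minima at the two ends of the path at B3LYP-D3(BJ)/def2-SVP in the gas phase.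

Take the next level by name. The single points yield a barrier in electronic energy above the minimum at the reactant end of the path at M06-2X/def2-TZVP//B3LYP-D3(BJ)/def2-SVP in the gas phase that comes to 91.9 kcal/mol. As for the shift, set against B3LYP-D3(BJ)/def2-SVP, M06-2X/def2-TZVP//B3LYP-D3(BJ)/def2-SVP raises the barrier, counted from the minimum at the reactant end of the path, by 7.7 kcal/mol, both in electronic energy in the gas phase. Between the two ends of the path you have a reaction energy of 54.9 kcal/mol in electronic energy between the minima at the two ends of the path at M06-2X/def2-TZVP//B3LYP-D3(BJ)/def2-SVP in the gas phase.

One level remains. What does it say for the two ends of the path? It returns a reaction energy of 55.5 kcal/mol in electronic energy between the minima at the two ends of the path at ωB97M-V/def2-TZVP//B3LYP-D3(BJ)/def2-SVP in the gas phase. For the saddle point the result is a barrier in electronic energy above the minimum at the reactant end of the path at ωB97M-V/def2-TZVP//B3LYP-D3(BJ)/def2-SVP in the gas phase that comes to 93.0 kcal/mol. Here, set against B3LYP-D3(BJ)/def2-SVP, ωB97M-V/def2-TZVP//B3LYP-D3(BJ)/def2-SVP raises the barrier, counted from the minimum at the reactant end of the path, by 8.7 kcal/mol, both in electronic energy in the gas phase.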